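What can be read off with certainty? Only the drawing. The azide `COC(=O)[N:4]=[N+:3]=[N-:7]` is a chain of three nitrogens: N4 carries the ester group, N3 stands in the middle of the chain, and N7 at the other end carries no substituent. The alkene `CCC(=O)[C:9](C)=[CH2:5]` has its double bond between C5 and C9. C9 bears a methyl group and the propanoyl group, and C5 is a bare methylene end. Each partner has one end with substituents and one end without.

What must happen to these atoms? N4 and N7 each have to find a carbon, two new bonds form, and C5-C9 and N3-N4 each drop to a single bond. Each product as drawn has a five-membered ring. That leaves two ways to join the ends, and the drawing alone gives no means of choosing between them. In `COC(=O)[N:4]=[N+:3]=[N-:7].CCC(=O)[C:9](C)=[CH2:5]>>CCC(=O)[C@@:9]1(C)[N:7]=[N:3][N:4](C(=O)OC)[CH2:5]1`, N4-C5 forms and N7-C9 forms: this is the path called substituted carbon at terminal nitrogen, with C9 tied to the bare N7. In `COC(=O)[N:4]=[N+:3]=[N-:7].CCC(=O)[C:9](C)=[CH2:5]>>CCC(=O)[C@@:9]1(C)[N:4](C(=O)OC)[N:3]=[N:7][CH2:5]1`, N4-C9 forms and N7-C5 forms: this is the path called substituted carbon at substituted nitrogen, with C9 tied to N4, the nitrogen that has the ester group.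

Which pairing should come with the lower barrier? The forecaster reasoned that the carbonyl group would polarise the double bond and make C5 the electrophilic end. It mistook the exposed N7 for the nucleophilic end, which in an azide is the substituted nitrogen, here N4. The forecaster thought that the ester group would draw density from N4 and shield it. Having taken N7 for the nucleophilic end, it expected a natural pairing of N7 with C5 and of N4 with C9. The forecaster reasoned that this same pairing would bring N4 and its ester group against C9 with its two groups. The forecaster expected that the supposed electronic matching would outweigh this. The forecaster expected that the substituted carbon at substituted nitrogen path would have the lower barrier.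

Before a barrier can mean anything, its terms must be fixed: unless the sentence names something else, read every energy as electronic energy at ωB97M-V/def2-TZVP on geometries from B3LYP-D3(BJ)/def2-SVP in the gas phase and every barrier as measured from the separated molecules. Now the two barriers themselves. The blind forecast that the substituted carbon at substituted nitrogen path would have the lower barrier does not hold: the barrier in electronic energy above the separated molecules at ωB97M-V/def2-TZVP//B3LYP-D3(BJ)/def2-SVP in the gas phase on the substituted carbon at substituted nitrogen path, 19.3 kcal/mol, and that on the substituted carbon at terminal nitrogen path, 19.2 kcal/mol, are about the same.

What has to be known next is the shape of each saddle point. Both transition states have the reacting atoms in a ring of five atoms, and in both a carbonyl group is s-cis to the reacting double bond beside it. A distance alone leaves open how much of each bond exists there. For that a second measure is needed: by bond order is meant the Wiberg bond order in the IAO basis, at B3LYP-D3(BJ)/def2-SVP.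

Take the branch that ties C9 to N7. Are its two new bonds equally long at the saddle point? N7-C9 at the transition state of the substituted carbon at terminal nitrogen path, 2.27 Å, is longer than N4-C5, 2.09 Å. How far has each of them come? N4-C5 has made 36% of its change in bond order at the transition state of the substituted carbon at terminal nitrogen path, and N7-C9 has made 29% of its change in bond order.

Now the branch that ties C9 to N4, with the same two questions. N4-C9 at the transition state of the substituted carbon at substituted nitrogen path, 2.23 Å, is longer than N7-C5, 2.04 Å. And the progress of these two bonds? N7-C5 has made 42% of its change in bond order at the transition state of the substituted carbon at substituted nitrogen path, and N4-C9 has made 27% of its change in bond order.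

Where do these saddle points stand on their paths? The transition state is early in both paths.

How wide is the gap between the two barriers? The barrier in electronic energy above the separated molecules at ωB97M-V/def2-TZVP//B3LYP-D3(BJ)/def2-SVP in the gas phase of the substituted carbon at terminal nitrogen path and that of the substituted carbon at substituted nitrogen path lie 0.1 kcal/mol apart, which counts as about the same. The substituted carbon at terminal nitrogen path and the substituted carbon at substituted nitrogen path lie too close to name a winner.

What of the two rings once they are closed? The reaction energy in electronic energy between the separate, relaxed molecules of the two sides at ωB97M-V/def2-TZVP//B3LYP-D3(BJ)/def2-SVP in the gas phase on the substituted carbon at substituted nitrogen path, -30.6 kcal/mol, and that on the substituted carbon at terminal nitrogen path, -30.1 kcal/mol, are about the same.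

One question remains for a sceptic: how far do the barriers hang on the level of theory? The barrier in electronic energy above the separated molecules at B3LYP-D3(BJ)/def2-SVP in the gas phase on the substituted carbon at substituted nitrogen path, 11.0 kcal/mol, and that on the substituted carbon at terminal nitrogen path, 11.8 kcal/mol, are about the same.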